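What do the drawn structures alone allow one to say? The first partner is `C=[CH2:4]`, plain ethene: C4 carries H4, one further hydrogen and the double bond to its neighbouring carbon. The second partner is `[H]/N=[C-:6]/[NH+:1]=[N:7]/O`. Here C6 is drawn with a negative formal charge and sits between an imine nitrogen and N1. N1 is drawn with a positive formal charge, bears a hydrogen, and is double-bonded to N7. N7 carries the hydroxyl group. The product is `[H]/N=[CH:6]/[NH:1][N:7](O)[CH:4]=C`.

Comparing the two sides atom by atom gives the list of changes. C6-H4 forms, N7-C4 forms, and C4-H4 breaks. The bond N7-N1 drops to a single bond. The double bond of the ethene unit is still drawn in the product, now as a vinyl group on N7. The reacting atoms C4, H4, C6, N1 and N7 make up a ring of five atoms at the transition state.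

That much is bookkeeping, and a sceptic wants to know what it leaves open. How high is the barrier? Where on the path does the transition state lie? How long are the three changing bonds there, and what are their bond orders? Do the bonds change in one go or in separate episodes?

Any answer needs its conventions laid down beforehand. On the energies: what follows is electronic energy at B3LYP-D3(BJ)/def2-SVP in the gas phase wherever nothing else is named, with each barrier counted from the complex of the two partners. On the bonds: the bond orders are of Wiberg's kind, in the IAO basis.

Now the top of the path, where the thing to inspect is H4 between its two carbons and the gap between N7 and C4. In the calculation, 51% into the stretch of the path in which the bonds change, the electronic energy at B3LYP-D3(BJ)/def2-SVP in the gas phase stands at 17.7 kcal/mol above the complex of the two partners; C6-H4 is 1.48 Å long (bond order 0.35), N7-C4 is 2.05 Å long (0.41), C4-H4 is 1.26 Å long (0.58). As for the location of the saddle point, the transition state comes at 51% of the stretch of the path in which the bonds change. The climb comes out as a 17.7 kcal/mol barrier in electronic energy above the complex of the two partners at B3LYP-D3(BJ)/def2-SVP in the gas phase. A second energy evaluation on the same geometries yields a 21.1 kcal/mol barrier in electronic energy above the complex of the two partners at ωB97M-V/def2-TZVP//B3LYP-D3(BJ)/def2-SVP in the gas phase.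

How do the three bonds stand relative to one another at that point? By the computed bond orders, at the transition state, C6-H4, N7-C4 and C4-H4 are about equally far along. And how many episodes does the whole change take? Here along the path the bonds change in one stage.

What remains to be checked is the product end. The things to look at there are whether H4 sits at a usual bonding distance from C6, how long the new link from N7 to the vinyl carbon C4 is, and where the energy stands. The computed path has this: 97% into the stretch of the path in which the bonds change, the electronic energy at B3LYP-D3(BJ)/def2-SVP in the gas phase stands at 23.9 kcal/mol below the complex of the two partners; C6-H4 is 1.10 Å long (bond order 0.88), N7-C4 is 1.59 Å long (0.96), C4-H4 is 2.00 Å long (0.04).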